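Look at what is drawn, class: `C[C:5]1=[CH:1][CH2:9][CH2:8][CH:12]=[C:3]1F.N#C/[CH:10]=[CH:11]/C#N>>C[c:5]1[cH:1][cH:9][cH:8][cH:12][c:3]1F.N#C[CH2:10][CH2:11]C#N`. The ring on the left has six carbon atoms. C5 carries a methyl group, and C3 right beside it carries fluorine. C9 and C8 are neighbouring methylene carbons, each joined to a ring carbon of a double bond. In the other reactant, C10 and C11 share a double bond, and each of them carries a cyano group. As drawn, from left to right, this step is a transfer of two hydrogens from a dihydroarene to an alkene, drawn as one step. So what must change? H9-C9 and C8-H8 break, H9-C10 and H8-C11 form, and C10-C11 drops to a single bond.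

How high is the barrier? And when you quote it, which number do you mean? Let us fix our terms. The level is ωB97M-V/def2-TZVP//B3LYP-D3(BJ)/def2-SVP in the gas phase, the energies are given in electronic energy and a barrier is counted from the separated molecules, unless something else is named. For this saddle point, the calculation finds a barrier of 30.0 kcal/mol in electronic energy above the separated molecules at ωB97M-V/def2-TZVP//B3LYP-D3(BJ)/def2-SVP in the gas phase.

Now walk through the kinds of energy. With zero-point energy included, you read a barrier of 26.8 kcal/mol in electronic energy with zero-point energy above the separated molecules at ωB97M-V/def2-TZVP//B3LYP-D3(BJ)/def2-SVP in the gas phase. What about enthalpy? Here you have a barrier of 26.3 kcal/mol in enthalpy above the separated molecules at ωB97M-V/def2-TZVP//B3LYP-D3(BJ)/def2-SVP in the gas phase. And free energy? The harmonic treatment brings a barrier of 38.6 kcal/mol in free energy (harmonic, 1 atm) above the separated molecules at ωB97M-V/def2-TZVP//B3LYP-D3(BJ)/def2-SVP in the gas phase. Treat the low modes the other way and you meet a barrier of 39.7 kcal/mol in free energy (low modes after Grimme, 1 atm) above the separated molecules at ωB97M-V/def2-TZVP//B3LYP-D3(BJ)/def2-SVP in the gas phase. What is a standard state? It is the reference concentration at which each species in a free energy is taken to stand, and for dissolved species that reference is a fixed molarity. On that footing, the harmonic route yields a barrier of 36.7 kcal/mol in free energy (harmonic, 1 M) above the separated molecules at ωB97M-V/def2-TZVP//B3LYP-D3(BJ)/def2-SVP in the gas phase. The Grimme route yields a barrier of 37.8 kcal/mol in free energy (low modes after Grimme, 1 M) above the separated molecules at ωB97M-V/def2-TZVP//B3LYP-D3(BJ)/def2-SVP in the gas phase.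

Next, keep the geometries and vary the level. Level after level on the same structures (the saddle point and the minima on both sides, from B3LYP-D3(BJ)/def2-SVP), the barrier in electronic energy above the separated molecules in the gas phase reads 19.1 kcal/mol at B3LYP-D3(BJ)/def2-SVP, 21.3 kcal/mol at B3LYP-D3(BJ)/6-31G(d), 28.7 kcal/mol at M06-2X/def2-TZVP, 18.2 kcal/mol at PBE0-D3(BJ)/def2-TZVP and 30.0 kcal/mol at ωB97M-V/def2-TZVP. How does each compare with the geometry's own level? Take them in turn. From B3LYP-D3(BJ)/def2-SVP to B3LYP-D3(BJ)/6-31G(d)//B3LYP-D3(BJ)/def2-SVP the barrier, counted from the separated molecules, rises by 2.2 kcal/mol; both barriers are in electronic energy in the gas phase. Then, from B3LYP-D3(BJ)/def2-SVP to M06-2X/def2-TZVP//B3LYP-D3(BJ)/def2-SVP the barrier, counted from the separated molecules, rises by 9.6 kcal/mol; both barriers are in electronic energy in the gas phase. Finally, from B3LYP-D3(BJ)/def2-SVP to PBE0-D3(BJ)/def2-TZVP//B3LYP-D3(BJ)/def2-SVP the barrier, counted from the separated molecules, moves by 0.9 kcal/mol: the two values count as about the same; both barriers are in electronic energy in the gas phase.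

Where does the step lead? The step has a reaction energy of -40.8 kcal/mol in electronic energy between the minima at the two ends of the path at ωB97M-V/def2-TZVP//B3LYP-D3(BJ)/def2-SVP in the gas phase. It shows a reaction energy of -38.8 kcal/mol in electronic energy between the minima at the two ends of the path at B3LYP-D3(BJ)/def2-SVP in the gas phase.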